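Which bonds have to be made and broken, and between which labelled atoms, in `O=c1o[cH:1][cH:9][cH:2][cH:7]1.C/[CH:5]=[CH:4]/C(F)(F)F>>C[C@H:5]1[C@H:7]2C(=O)O[C@H:1]([CH:9]=[CH:2]2)[C@@H:4]1C(F)(F)F`?

As drawn, from left to right, this step is a Diels-Alder reaction of a 2-pyrone with an alkene. Two bonds form, C7-C5 and C1-C4, each joining a ring carbon of the pyrone to a carbon of the alkene. As drawn, no atom pair loses its bond outright. C5-C4 drops to a single bond. C7-C2 and C9-C1 each drop to a single bond as well, and C2-C9 rises to a double bond.

What are the two starting molecules? The pyrone is a six-membered ring of five carbons and one oxygen, with a carbonyl group on the carbon next to that oxygen. The alkene is a chain of four carbons with its double bond in the middle and three fluorines on one end.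

What sits at the reacting atoms? C1 bears the ring oxygen, C7 the carbonyl carbon, C5 the methyl group and C4 the trifluoromethyl group. Each of these four carbons also bears one hydrogen.

What is the product? It is a single bridged bicycle with C7 and C1 as its bridgeheads. Three two-atom bridges join them: C5 with C4, C2 with C9, and the carbonyl carbon with the ring oxygen. All four bridgehead and bridge carbons C1, C7, C4 and C5 carry a defined configuration as drawn.

Both levels are run on one set of geometries, from B3LYP-D3(BJ)/def2-SVP; electronic energies in the gas phase are used throughout; each reaction energy is taken between the separate, relaxed molecules of the two sides. This step's reaction energy reads -27.0 kcal/mol at B3LYP-D3(BJ)/def2-SVP and -31.0 kcal/mol at ωB97M-V/def2-TZVP; the shift is -4.0 kcal/mol. For this class (317 counted steps), shifts run from -6.4 kcal/mol to -4.2 kcal/mol in eight cases of ten, with a median of -5.2 kcal/mol; this step, one of those counted, lies over that span. With a further step of this class in hand, the class's rule gives its reaction energy at ωB97M-V/def2-TZVP as the one at B3LYP-D3(BJ)/def2-SVP less 5.2 kcal/mol, allowing 1.2 kcal/mol (how far the span above reaches from its median); the margin is on the shift between the two levels alone, not on how accurate either level is. Applied to this step, the rule turns -27.0 kcal/mol into -32.2 kcal/mol (less 5.2 kcal/mol); at ωB97M-V/def2-TZVP the calculation gives -31.0 kcal/mol, 1.2 kcal/mol away, inside the margin; a step beyond the span's end nearer the median can still lie inside the margin, which is the span's longer side.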